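A: Look at `CCOc1ccc(-[c:7]2[n:1][s:6][c:3](=O)[o:9]2)o1`. C7 carries a furan and sits in the ring with N1, S6, C3 and O9, and C3 also carries a carbonyl oxygen.

B: And the partner in the comparison?

A: `O=[c:3]1[o:9][c:7](-c2ccc(-c3cc(F)cc(F)c3)o2)[n:1][s:6]1` has that ring and that furan too. Only the group on the furan differs: a 3,5-difluorophenyl group here, an ethoxy group in the first structure. That group stands on the furan carbon across the ring oxygen from the carbon joined to C7. It sits on no reacting atom and next to none.

B: What has to happen to the ring?

A: `CCOc1ccc(-[c:7]2[n:1][s:6][c:3](=O)[o:9]2)o1>>CCOc1ccc([C:7]#[N+:1][S-:6])o1.O=[C:3]=[O:9]` is the step as drawn for the ethoxy member. C7-O9 and S6-C3 break, carbon dioxide leaves, and C7, N1 and S6 remain as a chain on the furan.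

B: With only those drawings, what was the forecast?

A: The forecaster reasoned that C7 would take on growing positive charge as the two bonds break. The ethoxy group should push electron density through the furan to C7 and stabilize that charge. The 3,5-difluorophenyl group should draw electron density away by induction and destabilize the same transition state. The forecaster concluded that the ethoxy member would have the lower barrier. The forecaster judged that the distance between the group and C7 would keep the gap between the two barriers limited.

B: Now the barriers.

A: Unless something else is named, an energy here is an electronic energy at ωB97M-V/def2-TZVP on geometries from B3LYP-D3(BJ)/def2-SVP in the gas phase, and a barrier is counted from the reactant at its lowest located minimum. The blind forecast that the ethoxy member would have the lower barrier holds: the barrier in electronic energy above the reactant at its lowest located minimum at ωB97M-V/def2-TZVP//B3LYP-D3(BJ)/def2-SVP in the gas phase for the 3,5-difluorophenyl member, 43.9 kcal/mol, is higher than that for the ethoxy member, 39.5 kcal/mol.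

B: The size of the gap?

A: The blind forecast of 1.5 kcal/mol for the gap by which the ethoxy member would lie below the other, both barriers taken in electronic energy above the reactant at its lowest located minimum at ωB97M-V/def2-TZVP//B3LYP-D3(BJ)/def2-SVP in the gas phase, came out 2.9 kcal/mol too small. In the calculation, the barrier in electronic energy above the reactant at its lowest located minimum at ωB97M-V/def2-TZVP//B3LYP-D3(BJ)/def2-SVP in the gas phase of the ethoxy member lies 4.4 kcal/mol below that of the 3,5-difluorophenyl member.

B: Now the transition states. The group hangs on the furan at C7, and C7-O9 is one of the breaking bonds. What has it done at the saddle point?

A: By bond order is meant the Wiberg bond order in the IAO basis, at B3LYP-D3(BJ)/def2-SVP. The two members are about the same in the C7-O9 distance and the mean share of their change in bond order that the two breaking bonds have made, all at the transition state.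

B: And the other breaking bond, S6-C3?

A: In the optimised structures, S6-C3 at the transition state of the ethoxy member, 2.10 Å, is shorter than that bond at the transition state of the 3,5-difluorophenyl member, 2.23 Å.

B: Which bond is further along within each member?

A: C7-O9 is further along than S6-C3 at the transition state of the ethoxy member. At the transition state of the 3,5-difluorophenyl member, S6-C3 is less advanced than C7-O9.

B: How evenly do the two bonds change?

A: The synchronicity at the transition state of the ethoxy member, 0.74, is smaller than that at the transition state of the 3,5-difluorophenyl member, 0.83.

B: Where does the step end?

A: The reaction energy in electronic energy between the separate, relaxed molecules of the two sides at ωB97M-V/def2-TZVP//B3LYP-D3(BJ)/def2-SVP in the gas phase for the ethoxy member, 20.9 kcal/mol, is lower than that for the 3,5-difluorophenyl member, 22.2 kcal/mol.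

B: And the barriers at the level of the geometries?

A: The barrier in electronic energy above the reactant at its lowest located minimum at B3LYP-D3(BJ)/def2-SVP in the gas phase for the 3,5-difluorophenyl member, 35.4 kcal/mol, is higher than that for the ethoxy member, 33.1 kcal/mol.

B: Does the S6-C3 distance at the transition state go along with the barrier in this pair?

A: In this pair the lower barrier in electronic energy above the reactant at its lowest located minimum at ωB97M-V/def2-TZVP//B3LYP-D3(BJ)/def2-SVP in the gas phase goes with the shorter S6-C3 distance at the transition state.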